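Exam question: for the step `Br/[CH:2]=[CH:6]/[CH:5]=[CH2:8].Fc1c(F)c(F)c(C[CH:3]=[O:1])c(F)c1F>>Fc1c(F)c(F)c(C[C@@H:3]2[C@H:2](Br)[CH:6]=[CH:5][CH2:8][O:1]2)c(F)c1F`, how high is the barrier, and how does its number depend on the level of theory and the medium?

Bromine sits on C2, one end of the chain of C2, C6, C5 and C8, while C8 is an unsubstituted methylene end. C3 is the aldehyde carbon: it carries the oxygen O1 and a methylene group that links it to a benzene ring with five fluorine atoms. As drawn, from left to right, this step is a hetero-Diels-Alder reaction of a diene with a heterodienophile. As drawn, C2-C3 and C8-O1 form, and these two new bonds close a six-membered ring of C3, C2, C6, C5, C8 and O1. C3-O1 drops to a single bond, as do C2-C6 and C5-C8, and C6-C5 rises to a double bond. Bromine stays on C2, and the fluorinated ring stays outside the new ring. The saddle point of the calculation is endo, with its reacting atoms in a ring of six atoms.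

How high does this saddle point lie, and does one number describe it? The level is ωB97M-V/def2-TZVP//B3LYP-D3(BJ)/def2-SVP in the gas phase, the energies are given in electronic energy and a barrier is counted from the separated molecules, unless something else is named. The calculation arrives at a barrier that comes to 23.6 kcal/mol above the separated molecules, in electronic energy at ωB97M-V/def2-TZVP//B3LYP-D3(BJ)/def2-SVP in the gas phase.

What happens to this number when the structures stay fixed and the level of theory is exchanged? Level after level on the same structures (the saddle point and the minima on both sides, from B3LYP-D3(BJ)/def2-SVP), the barrier in electronic energy above the separated molecules in the gas phase reads 17.1 kcal/mol at B3LYP-D3(BJ)/def2-SVP, 21.9 kcal/mol at B3LYP-D3(BJ)/def2-TZVP, 15.7 kcal/mol at PBE0-D3(BJ)/def2-SVP, 25.9 kcal/mol at ωB97X-D/def2-TZVP and 23.6 kcal/mol at ωB97M-V/def2-TZVP. Now take the level that supplied the geometry as the reference. In electronic energy in the gas phase, the change from B3LYP-D3(BJ)/def2-SVP to B3LYP-D3(BJ)/def2-TZVP//B3LYP-D3(BJ)/def2-SVP raises the barrier, counted from the separated molecules, by 4.8 kcal/mol. Next, in electronic energy in the gas phase, the change from B3LYP-D3(BJ)/def2-SVP to PBE0-D3(BJ)/def2-SVP//B3LYP-D3(BJ)/def2-SVP lowers the barrier, counted from the separated molecules, by 1.4 kcal/mol. Finally, in electronic energy in the gas phase, the change from B3LYP-D3(BJ)/def2-SVP to ωB97X-D/def2-TZVP//B3LYP-D3(BJ)/def2-SVP raises the barrier, counted from the separated molecules, by 8.8 kcal/mol.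

How does the barrier respond to a continuum medium around the molecules? The barrier, counted from the separated molecules, rises by 2.6 kcal/mol on the way from the gas phase into a conductor-like polarizable continuum model of acetonitrile, at B3LYP-D3(BJ)/def2-SVP, in electronic energy, and the barrier, counted from the separated molecules, rises by 2.6 kcal/mol on the way from the gas phase into the SMD (solvation model based on density) continuum model of acetonitrile, at B3LYP-D3(BJ)/def2-SVP, in electronic energy. For toluene, the barrier, counted from the separated molecules, rises by 1.3 kcal/mol on the way from the gas phase into a conductor-like polarizable continuum model of toluene, at B3LYP-D3(BJ)/def2-SVP, in electronic energy, and the barrier, counted from the separated molecules, rises by 1.8 kcal/mol on the way from the gas phase into the SMD (solvation model based on density) continuum model of toluene, at B3LYP-D3(BJ)/def2-SVP, in electronic energy.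

Where does the step lead once the ring has closed? The step shows a reaction energy of -18.6 kcal/mol between the minima at the two ends of the path, in electronic energy at B3LYP-D3(BJ)/def2-SVP in the gas phase. It also shows a reaction energy of -22.0 kcal/mol between the minima at the two ends of the path, in electronic energy at ωB97M-V/def2-TZVP//B3LYP-D3(BJ)/def2-SVP in the gas phase.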